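`Clc1ccccc1/[N:2]=[CH:6]/[C:3]1=[C:9]([CH3:8])CCC1`

How does a 2-chlorophenyl group on N2, in place of a cyclobutyl group, alter the barrier and the transition state of the step `Clc1ccccc1/[N:2]=[CH:6]/[C:3]1=[C:9]([CH3:8])CCC1>>Clc1ccccc1[NH:2]/[CH:6]=[C:3]1/CCC[C:9]1=[CH2:8]`?

Both reactions keep the same core. A five-membered carbon ring bears a methyl group on one alkene carbon and an imine side chain on the other. In both, H8 passes from C8 to N2 in the same step: H8-C8 breaks and H8-N2 forms. Along the chain of atoms between them, C8-C9 rises to a double bond, C9-C3 drops to a single bond, C3-C6 rises to a double bond and C6-N2 drops to a single bond. Each product has a methylene end on C9 and the former H8 on N2.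

What differs is one group. The 2-chlorophenyl member starts from `[CH3:8][C:9]1=[C:3](/[CH:6]=[N:2]/c2ccccc2Cl)CCC1`, the cyclobutyl member from `[CH3:8][C:9]1=[C:3](/[CH:6]=[N:2]/C2CCC2)CCC1`. That group sits directly on N2, an atom that gains a bond in the step, and C8 lies at the other end of the chain. Three questions are open. Does the barrier change, and in which direction? How far has each of H8-N2 and H8-C8 come at each transition state? Where does each step end?

Energies enter now, and the level is ωB97M-V/def2-TZVP//B3LYP-D3(BJ)/def2-SVP in the gas phase, the energies are given in electronic energy and a barrier is counted from the reactant at its lowest located minimum, unless something else is named. In the calculation, from the cyclobutyl member to the 2-chlorophenyl member the barrier in electronic energy above the reactant at its lowest located minimum at ωB97M-V/def2-TZVP//B3LYP-D3(BJ)/def2-SVP in the gas phase goes down by 1.5 kcal/mol, from 33.7 kcal/mol to 32.2 kcal/mol.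

Now the two transition states. The bond orders are of Wiberg's kind, in the IAO basis and the charges are IAO charges, at B3LYP-D3(BJ)/def2-SVP. H8-N2 stands on the atom that bears the changed group, and the bond to weigh it against is H8-C8. For the aryl case, at the transition state of the 2-chlorophenyl member, H8-C8 and H8-N2 are about equally far along. H8-C8 and H8-N2 are about equally far along at the transition state of the cyclobutyl member. Where on the path do the two saddle points stand? The transition state is central in both members. Several further measures can be set side by side: the two members are about the same in the mean share of their change in bond order that the two forming and breaking bonds have made, the charge on H8, the charge on N2 and the synchronicity, all at the transition state.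

Then the carbon that H8 leaves: what charge does C8 carry? The calculation places -0.45 e on C8 at the transition state of the 2-chlorophenyl member and -0.47 e on C8 at the transition state of the cyclobutyl member.

Now the end of the step, with the product against the reactant. The reaction energy in electronic energy between the reactant and the product, each at its lowest located minimum at ωB97M-V/def2-TZVP//B3LYP-D3(BJ)/def2-SVP in the gas phase for the cyclobutyl member, 7.9 kcal/mol, is higher than that for the 2-chlorophenyl member, 4.6 kcal/mol.

Finally, for the two barriers, the barrier in electronic energy above the reactant at its lowest located minimum at B3LYP-D3(BJ)/def2-SVP in the gas phase for the 2-chlorophenyl member, 27.3 kcal/mol, is lower than that for the cyclobutyl member, 29.4 kcal/mol.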